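Two new bonds have to be made in `C/[CH:8]=[N+:2](/C)[O-:1].COc1ccc([N:3]=[C:9]=O)cc1>>COc1ccc([N:3]2[C@@H:8](C)[N:2](C)[O:1][C:9]2=O)cc1`: C8-N3 and O1-C9. No link between atoms is drawn as breaking. C8-N2 drops to a single bond, and N3-C9 drops to a single bond. The step drawn here, read from left to right, is a 1,3-dipolar cycloaddition of a nitrone to an isocyanate.

On the left, C8 carries a hydrogen and a methyl group and is double-bonded to N2. N2 carries a methyl group and O1, with the formal plus charge on N2 and the formal minus charge on O1. In the partner, N3 sits on a benzene ring with a methoxy group para to it, and C9 keeps its double bond to oxygen through to the product. Closing both new bonds links N3, C8, N2, O1 and C9 into a five-membered ring, with both formal charges gone. C8 ends up with four different groups: hydrogen, methyl, N2 and N3.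

The minima on both sides and the saddle point between them were optimised at B3LYP-D3(BJ)/def2-SVP, and every other level here is a single point on those geometries. The saddle point is exo, with the reacting atoms in a ring of five atoms. How high is this pass? What does each level make of it? And how much energy does the path give up on reaching the ring?

The level is B3LYP-D3(BJ)/def2-SVP in the gas phase, the energies are given in electronic energy and a barrier is counted from the separated molecules, unless something else is named. For the pass, the calculation gives a 7.3 kcal/mol barrier at B3LYP-D3(BJ)/def2-SVP in the gas phase, in electronic energy, above the separated molecules. The next level in line gives a 4.8 kcal/mol barrier at M06-2X/6-31G(d)//B3LYP-D3(BJ)/def2-SVP in the gas phase, in electronic energy, above the separated molecules. Keeping that method and taking another basis set, the step has a 9.8 kcal/mol barrier at M06-2X/def2-TZVP//B3LYP-D3(BJ)/def2-SVP in the gas phase, in electronic energy, above the separated molecules. The remaining level, a different method on that basis set, yields a 12.6 kcal/mol barrier at ωB97X-D/def2-TZVP//B3LYP-D3(BJ)/def2-SVP in the gas phase, in electronic energy, above the separated molecules.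

Now the ring product. The starting level gives a reaction energy of -30.1 kcal/mol at B3LYP-D3(BJ)/def2-SVP in the gas phase, in electronic energy, between the separate, relaxed molecules of the two sides. Next stands a reaction energy of -39.3 kcal/mol at M06-2X/6-31G(d)//B3LYP-D3(BJ)/def2-SVP in the gas phase, in electronic energy, between the separate, relaxed molecules of the two sides. With the other basis set, the step has a reaction energy of -31.2 kcal/mol at M06-2X/def2-TZVP//B3LYP-D3(BJ)/def2-SVP in the gas phase, in electronic energy, between the separate, relaxed molecules of the two sides. The remaining level yields a reaction energy of -28.7 kcal/mol at ωB97X-D/def2-TZVP//B3LYP-D3(BJ)/def2-SVP in the gas phase, in electronic energy, between the separate, relaxed molecules of the two sides.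

Back to the pass, with each level set beside the one used for the optimisation. With B3LYP-D3(BJ)/def2-SVP as the reference, M06-2X/6-31G(d)//B3LYP-D3(BJ)/def2-SVP gives a barrier, counted from the separated molecules, that is 2.5 kcal/mol lower, in electronic energy in the gas phase. For the next level, with B3LYP-D3(BJ)/def2-SVP as the reference, M06-2X/def2-TZVP//B3LYP-D3(BJ)/def2-SVP gives a barrier, counted from the separated molecules, that is 2.5 kcal/mol higher, in electronic energy in the gas phase. And for the remaining one, with B3LYP-D3(BJ)/def2-SVP as the reference, ωB97X-D/def2-TZVP//B3LYP-D3(BJ)/def2-SVP gives a barrier, counted from the separated molecules, that is 5.3 kcal/mol higher, in electronic energy in the gas phase.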